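`Fc1ccc([C+]([CH:1]=[CH2:5])[CH:6]=[CH2:9])cc1>>Fc1ccc(C2=[CH:6][CH2:9][CH2:5][CH+:1]2)cc1`

`F[C+]([CH:1]=[CH2:5])[CH:6]=[CH2:9]>>FC1=[CH:6][CH2:9][CH2:5][CH+:1]1`

As drawn, from left to right, either reaction is a 4 pi electrocyclic ring closure of a pentadienyl cation.

Same in both, the 4-fluorophenyl member and the fluoro member: a chain of five carbons with the positive charge drawn on its middle carbon. That middle carbon carries no label. It is bonded to C1 and C6. C1 is double-bonded to the terminal methylene C5, and C6 is double-bonded to the terminal methylene C9. Bond changes, once for both: C5-C9 forms and joins the two chain ends. That is the one new bond, and nothing breaks as drawn. C5-C1 drops to a single bond, and so does C6-C9. Each product holds a five-membered carbon ring. In that ring the middle carbon of the old chain is double-bonded to C6, and C1 carries the positive charge as drawn.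

The one changed group sits on that middle carbon. In the 4-fluorophenyl member it is a benzene ring attached through one ring carbon, with fluorine para to the point of attachment. In the fluoro member it is a single fluorine atom bonded straight to the middle carbon. The carbon bearing the group is next to C1 and C6, two bonds from C5 and two bonds from C9. In each product the group remains on that carbon, now a ring atom.

The kind of energy and the medium stay the same throughout: electronic energy, in the gas phase; no lower barrier is named where the two lie within 1.0 kcal/mol; the geometries come from B3LYP-D3(BJ)/def2-SVP for both levels; either member's barrier starts from the reactant at its lowest located minimum.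

At B3LYP-D3(BJ)/def2-SVP, the 4-fluorophenyl member has a barrier of 14.9 kcal/mol and the fluoro member one of 18.7 kcal/mol; the gap is 3.8 kcal/mol, and the lower barrier is the 4-fluorophenyl member's.

At ωB97M-V/def2-TZVP the calculation gives 12.4 kcal/mol for the 4-fluorophenyl member and 16.0 kcal/mol for the fluoro member: the two lie 3.6 kcal/mol apart, and the 4-fluorophenyl member has the lower barrier.

From B3LYP-D3(BJ)/def2-SVP to ωB97M-V/def2-TZVP the 4-fluorophenyl member's barrier moves by -2.5 kcal/mol and the fluoro member's by -2.7 kcal/mol; the gap, the fluoro member's barrier less the 4-fluorophenyl member's, goes from +3.8 kcal/mol to +3.6 kcal/mol: a move of 0.2 kcal/mol.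

With 72 pairs of 38 reactions of this class counted, the sizes of the moves have these medians: 2.4 kcal/mol for a barrier, 0.9 kcal/mol for a gap; for eight of ten gaps the move is 1.6 kcal/mol or less; taken over the 61 pairs whose gap is called at B3LYP-D3(BJ)/def2-SVP: the same order at ωB97M-V/def2-TZVP in 56, the other order in none, too close to call in 5; this pair is among those counted.

With a further pair of the class in view, take the gap at B3LYP-D3(BJ)/def2-SVP as the estimate of the gap at ωB97M-V/def2-TZVP, usually to within 1.6 kcal/mol; the barriers themselves move at least twice as far: 2.4 kcal/mol in the median against 0.9 kcal/mol; how true either level is lies outside these numbers.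

With 0.2 kcal/mol, the move of this pair's gap lies within the allowance of 1.6 kcal/mol; the 4-fluorophenyl member has the lower barrier at B3LYP-D3(BJ)/def2-SVP and at ωB97M-V/def2-TZVP alike: the order holds.

How often such an estimate holds was counted on some computed cases of the class; for further cases it may hold less often.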